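Which bonds have to be made, and which have to change, when the two molecules of `C[N-:4][N+:6]#[C:5]c1ccc([N+](=O)[O-])cc1.[CH:3]#[CH:2]>>C[n:4]1[n:6][c:5](-c2ccc([N+](=O)[O-])cc2)[cH:3][cH:2]1` become one? As drawn, from left to right, this step is a 1,3-dipolar cycloaddition of a nitrile imine to an alkyne.

C5-C3 and N4-C2 have to be made, and as drawn no bond has to be broken. Two further bonds keep their atoms and change their order: C5-N6 and C3-C2. The nitrile imine, `C[N-:4][N+:6]#[C:5]c1ccc([N+](=O)[O-])cc1`, is a chain of three atoms, N4, N6 and C5. N4 carries a methyl group and the formal negative charge, and it has a single bond to N6. N6 carries the formal positive charge and is joined to C5 by a triple bond. C5 bears no hydrogen; its other substituent is a benzene ring, and that ring has a nitro group at the position opposite the carbon bonded to C5. The alkyne, `[CH:3]#[CH:2]`, is acetylene: C3 and C2 are joined by a triple bond, and each of them bears one hydrogen and no other substituent. The reacting ends of the chain are N4 and C5, and N6 stands between them. C5 is the end with the aryl group, N4 the end with the methyl group. In the labels, C3 is the alkyne carbon that bonds to C5, and C2 the one that bonds to N4.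

The product, `C[n:4]1[cH:2][cH:3][c:5](-c2ccc([N+](=O)[O-])cc2)[n:6]1`, has one new ring of five atoms, N4, N6, C5, C3 and C2, closed by C5-C3 and N4-C2. Written with alternating bonds, this ring has C5-N6 as a double bond and C3-C2 as a double bond. N4 and N6 have lost their formal charges; N4 now bears the methyl group, N6 and C2, and C5 bears the aryl group, N6 and C3. C3 and C2 each still bear their hydrogen.

In this class two molecules meet at the saddle point; level, geometries and harmonic frequencies: B3LYP-D3(BJ)/def2-SVP; ideal gases, 298.15 K, 1 atm each; barriers count from the separated molecules. The Gibbs free energy of activation is the electronic barrier plus the changes in zero-point energy and thermal enthalpy, plus the entropy term, which is minus the temperature times the change in entropy. A correction of +11.3 kcal/mol leads from 3.6 kcal/mol in electronic energy to 14.9 kcal/mol in free energy. Two molecules become one unit at the saddle point, so free motion turns into vibration: the entropy term alone comes to +11.2 kcal/mol. 108 reactions of the class are counted: their median correction is +12.3 kcal/mol, and four of five run from +11.3 kcal/mol to +13.9 kcal/mol; here it lies at the lower end of that range. A margin of 1.6 kcal/mol around the electronic barrier plus 12.3 kcal/mol took in at least four in five of these reactions: keep it for a further reaction. This reaction's own sum, 15.9 kcal/mol, misses the computed 14.9 kcal/mol by 1.0 kcal/mol: inside the margin.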